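Which of the four ways in which `C=C/C=C/F` can add to `C=C(C)C(C)=O` comes to the smallest barrier, and how do the four transition states differ?

The answer starts from the atoms. In the diene `F/[CH:8]=[CH:2]/[CH:7]=[CH2:9]` the chain runs C8, C2, C7, C9: the fluorine stands on C8, and C9 is the methylene end. In the partner `CC(=O)[C:5](C)=[CH2:3]`, C5 carries the acetyl group and a methyl group, and C3 is the methylene end of the double bond. The product holds a ring of six atoms on every path. In that one step C3-C5, C9-C7 and C2-C8 each drop to a single bond, and C7-C2 rises to a double bond.

The fork lies in the two bonds that form. The ortho paths form C9-C3 and C8-C5, and the carbon with the fluorine then stands next to C5. The meta paths form C9-C5 and C8-C3, and C3 then stands between C8 and C5. Each pair of bonds goes by two names, endo and exo. Endo ortho gives `CC(=O)[C@:5]1(C)[CH2:3][CH2:9][CH:7]=[CH:2][C@@H:8]1F`, exo ortho `CC(=O)[C@:5]1(C)[CH2:3][CH2:9][CH:7]=[CH:2][C@H:8]1F`, endo meta `CC(=O)[C@:5]1(C)[CH2:9][CH:7]=[CH:2][C@H:8](F)[CH2:3]1` and exo meta `CC(=O)[C@@:5]1(C)[CH2:9][CH:7]=[CH:2][C@H:8](F)[CH2:3]1`. The two ortho products differ in the configuration at C8, the two meta products in that at C5.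

Before the questions, one definition: by bond order is meant the Wiberg bond order in the IAO basis, at B3LYP-D3(BJ)/def2-SVP. Four questions stand open. How far have the two forming bonds come at each transition state? How high is each barrier? How evenly do the two bonds form on each path? And what reaction energy does each path have?

In all four transition states the reacting atoms form a ring of six atoms, with the diene s-cis. Take the endo ortho path. There, C9-C3 stands at 46% of its change in bond order at the transition state of the endo ortho path, and C8-C5 stands at 20% of its change in bond order. In the ring closure, the two forming bonds have made 33% of their change in bond order on average. The exo ortho path forms the same pair of bonds: C9-C3 stands at 45% of its change in bond order at the transition state of the exo ortho path, and C8-C5 stands at 22% of its change in bond order. In its ring closure, the two forming bonds have made 34% of their change in bond order on average. Turning to the endo meta path, C9-C5 stands at 24% of its change in bond order at the transition state of the endo meta path, and C8-C3 stands at 44% of its change in bond order. In its ring closure, the two forming bonds have made 34% of their change in bond order on average. On the exo meta path, C9-C5 stands at 25% of its change in bond order at the transition state of the exo meta path, and C8-C3 stands at 43% of its change in bond order. In this last ring closure, the two forming bonds have made 34% of their change in bond order on average. As for the place on the path, the transition state is early in all four paths.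

Now the barriers. Energies are given in electronic energy at ωB97M-V/def2-TZVP//B3LYP-D3(BJ)/def2-SVP in the gas phase, unless something else is named, and a barrier is counted from the separated molecules. Across the four paths, in rising order of the barrier in electronic energy above the separated molecules at ωB97M-V/def2-TZVP//B3LYP-D3(BJ)/def2-SVP in the gas phase: the exo ortho path, 17.4 kcal/mol, and the endo ortho path, 17.6 kcal/mol, about the same; the endo meta path, 19.2 kcal/mol, and the exo meta path, 19.2 kcal/mol, about the same. Between the two ortho paths, the barrier in electronic energy above the separated molecules at ωB97M-V/def2-TZVP//B3LYP-D3(BJ)/def2-SVP in the gas phase of the exo ortho path and that of the endo ortho path lie 0.2 kcal/mol apart, which counts as about the same. The exo ortho path and the endo ortho path lie too close to name a winner. Set beside the endo meta path, the barrier in electronic energy above the separated molecules at ωB97M-V/def2-TZVP//B3LYP-D3(BJ)/def2-SVP in the gas phase of the exo ortho path lies 1.8 kcal/mol below that of the endo meta path. Set beside the exo meta path, the barrier in electronic energy above the separated molecules at ωB97M-V/def2-TZVP//B3LYP-D3(BJ)/def2-SVP in the gas phase of the exo ortho path lies 1.8 kcal/mol below that of the exo meta path. The series spans a range of 1.8 kcal/mol between the lowest and the highest value of the barrier in electronic energy above the separated molecules at ωB97M-V/def2-TZVP//B3LYP-D3(BJ)/def2-SVP in the gas phase in the series.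

How evenly do the two bonds form? For the four structures, in rising order of the synchronicity at the transition state: the endo ortho path, 0.60; the exo ortho path, 0.66; the endo meta path, 0.72, and the exo meta path, 0.73, about the same. Which of the two bonds has come further on each path? On the ortho side, at the transition state of the endo ortho path, C8-C5 is less advanced than C9-C3, and C9-C3 is further along than C8-C5 at the transition state of the exo ortho path. On the meta side, C8-C3 is further along than C9-C5 at the transition state of the endo meta path, and at the transition state of the exo meta path, C9-C5 is less advanced than C8-C3.

What remains is the reaction energy of each path. The endo ortho path comes to a reaction energy of -45.0 kcal/mol in electronic energy between the separate, relaxed molecules of the two sides at ωB97M-V/def2-TZVP//B3LYP-D3(BJ)/def2-SVP in the gas phase on the endo ortho path. The exo ortho path shows a reaction energy of -44.7 kcal/mol in electronic energy between the separate, relaxed molecules of the two sides at ωB97M-V/def2-TZVP//B3LYP-D3(BJ)/def2-SVP in the gas phase on the exo ortho path. The endo meta path has a reaction energy of -45.8 kcal/mol in electronic energy between the separate, relaxed molecules of the two sides at ωB97M-V/def2-TZVP//B3LYP-D3(BJ)/def2-SVP in the gas phase on the endo meta path. The exo meta path comes to a reaction energy of -45.0 kcal/mol in electronic energy between the separate, relaxed molecules of the two sides at ωB97M-V/def2-TZVP//B3LYP-D3(BJ)/def2-SVP in the gas phase on the exo meta path.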